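The formyl member, then the trimethylsiloxy member: `C[S@:4]([CH2:1][C:7](C=O)=[CH2:2])=[O:8]>>C[S:4][O:8][CH2:2][C:7](C=O)=[CH2:1]` and `C[Si](C)(C)O[C:7](=[CH2:2])[CH2:1][S@@:4](C)=[O:8]>>C[Si](C)(C)O[C:7]([CH2:2][O:8][S:4]C)=[CH2:1]`.

As drawn, from left to right, either reaction is a [2,3]-sigmatropic rearrangement of an allylic sulfoxide or selenoxide (the Mislow-Evans type).

One change separates the two structures: the group on C7, a formyl group in the formyl member and a trimethylsiloxy group in the trimethylsiloxy member. The formyl group is attached to C7 through its carbon; the trimethylsiloxy group is attached through its oxygen, which carries a silicon with three methyl groups. Everything else in the two reactants is the same. Each is an allylic sulfoxide: S4 bears a methyl group and O8 and is bonded to the methylene carbon C1; C1 is bonded to C7, and C7 is double-bonded to the terminal methylene carbon C2. In both reactions C2-O8 forms and C1-S4 breaks. As drawn, C7-C1 rises to a double bond, and C2-C7 and S4-O8 each drop to a single bond. C7 makes no new bond to another atom and loses none; it stands next to C1 and C2, the carbons where a bond is made or lost, and the changed group sits on this atom between them. Each product is an allylic sulfenate: S4 keeps its methyl group and its bond to O8, O8 is bonded to C2, and C1 is now the terminal methylene carbon on C7.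

Every barrier below is computed at B3LYP-D3(BJ)/def2-SVP in the gas phase; a barrier means, for both members, the height above the reactant at its lowest located minimum; no structure is optimised anew for the other kind of energy: geometries and harmonic frequencies are those of B3LYP-D3(BJ)/def2-SVP; two barriers that lie 1.0 kcal/mol or less apart count as too close to call; for the free energies every molecule counts as an ideal gas at 1 atm and 298.15 K.

The barriers in electronic energy are 13.2 kcal/mol for the formyl member and 18.6 kcal/mol for the trimethylsiloxy member: the formyl member has the lower one, by 5.4 kcal/mol.

The formyl member's barrier stands at 12.9 kcal/mol and the trimethylsiloxy member's at 17.7 kcal/mol in free energy, a gap of 4.8 kcal/mol with the formyl member as the lower.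

The barriers move by -0.3 kcal/mol for the formyl member and by -0.9 kcal/mol for the trimethylsiloxy member between electronic energy and free energy; the gap, the trimethylsiloxy member's barrier less the formyl member's, goes from +5.4 kcal/mol to +4.8 kcal/mol: a move of 0.6 kcal/mol.

Across 156 counted pairs of 125 reactions in this class, the sizes of the moves have these medians: 0.3 kcal/mol for a barrier, 0.4 kcal/mol for a gap; for eight of ten gaps the move is 0.9 kcal/mol or less; the order that is called in electronic energy, in 86 pairs, stands in free energy in 76, is turned round in none and is too close to call in 10; this pair is among those counted.

When a further pair of the class is taken up, carry the gap over from electronic energy to free energy unchanged and allow 0.9 kcal/mol, which covers eight cases of ten; the barriers themselves move no further in this class: 0.3 kcal/mol in the median against 0.4 kcal/mol; these numbers are on the change of the kind of energy alone, not on how true the harmonic treatment is.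

Worked on this pair: a move of 0.6 kcal/mol, within the 0.9 kcal/mol that eight of ten keep; the order of the two holds, with the formyl member the lower in electronic energy as in free energy.

How often such an estimate holds was counted on some computed cases of the class; for further cases it may hold less often.

The def2-SVP basis is too small for the bonds of oxidised sulfur. Outside that comparison, on the same geometries, the more reliable ωB97M-V/def2-TZVP gives electronic barriers of 24.2 kcal/mol for the formyl member and 31.9 kcal/mol for the trimethylsiloxy member.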